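The cyano member is drawn as `N#CC[C:5]1([F:9])[N:6]=[N:2]1>>N#CC[C:5][F:9].[N:6]#[N:2]` and the phenoxy member as `c1ccc(OC[C:5]2([F:9])[N:6]=[N:2]2)cc1>>c1ccc(OC[C:5][F:9])cc1.[N:6]#[N:2]`. Taken from left to right as drawn, the one reaction is a loss of dinitrogen from a diazirine to a carbene and so is the other. A single group is exchanged between the two structures: a cyano group in the cyano member, and a phenoxy group, bound through its oxygen, in the phenoxy member. On the left-hand side, each member is one molecule built on a three-membered ring of one carbon and two nitrogens. The ring atoms are C5, N6 and N2 in both members, and C5 also bears F9 and a methylene carbon. The right-hand side of each member holds two molecules: dinitrogen, made up of N6 and N2, and the carbene, in which C5 is bonded to F9 and the methylene carbon. Two bonds of the left-hand side are gone on the right-hand side: C5-N6 breaks and C5-N2 breaks. N6-N2, drawn double on the left-hand side, is a triple bond on the right-hand side. On both sides of each member, the exchanged group is attached to the methylene carbon, which is bonded to C5. The methylene carbon thus stands between that group and C5, and C5 stands between that group and the two nitrogens. Neither the kind of energy nor the level changes: each number is an electronic reaction energy at B3LYP-D3(BJ)/def2-SVP; a difference of 1.0 kcal/mol or less is too close to call; above that, the lower reaction energy is the more negative or less positive one; either member's reaction energy is a difference between the separate, relaxed molecules of the two sides: right-hand side less left-hand side; structures are not part of the comparison: reactants and products are the gas-phase ones in both media. In the gas phase the reaction energy of the cyano member is 12.1 kcal/mol and that of the phenoxy member 13.7 kcal/mol, so that the cyano member lies 1.6 kcal/mol lower. For the reaction energy in a conductor-like polarizable continuum model of toluene the calculation returns 11.2 kcal/mol for the cyano member and 12.8 kcal/mol for the phenoxy member: the cyano member is lower in reaction energy by 1.6 kcal/mol. The phenoxy member's reaction energy less the cyano member's equals the energy of an exchange on paper, in which the phenoxy member's reaction runs forwards and the cyano member's backwards. From the gas phase to the conductor-like model of toluene, -0.9 kcal/mol is the shift of the cyano member's reaction energy and -0.9 kcal/mol that of the phenoxy member's: the difference stays at +1.6 kcal/mol, the same to the tenth. The count for this class covers 75 pairs built from 57 reactions: this change of medium shifts a reaction energy by 0.9 kcal/mol and the difference within a pair by 0.1 kcal/mol, median sizes; in eight pairs out of ten the difference changes by at most 0.3 kcal/mol; a lower member is named in the gas phase in 55 pairs; in the conductor-like model of toluene that member stays lower in 54, gives way in none, and the call is too close in 1; this pair is part of that count. Given a further pair from this class, the difference in the gas phase serves as the estimate in the conductor-like model of toluene, to within 0.3 kcal/mol eight times out of ten; in 54 of the 55 ranked pairs the lower member stays the same; for a single reaction energy the median shift is 0.9 kcal/mol, two times the difference's 0.1 kcal/mol or more; the 0.3 kcal/mol reflects how the differences scatter, not how accurate the continuum model is. The rule holds exactly here: the difference is the same to the tenth at both settings; the cyano member stays the lower member, in the gas phase and in the conductor-like model of toluene.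

How often such an estimate holds was counted on some computed cases of the class; for further cases it may hold less often.

With the geometries unchanged, a better level, ωB97M-V/def2-TZVP, gives gas-phase reaction energies of +5.9 kcal/mol for the cyano member and +6.7 kcal/mol for the phenoxy member.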